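Look at the reacting atoms in `OC1C[O:8][CH2:5]1>>[H][H].O[C@H]1C[O+:8]=[C-:5]1`, and begin with what sits on them. C5 is a ring carbon that bears two hydrogens, H5a and H5b, and it has two ring neighbours: the ring oxygen O8 on one side and, on the other, the carbon that carries the hydroxyl group. O8 has C5 on one side and the remaining ring methylene carbon on the other. The hydroxyl group and that methylene carbon stand outside the bonds that change in this step. By its class are meant the steps of two public data sets, computed anew, that share its pattern of bonds formed, broken and changed in order between the same elements.

What is the reactant, then? You are looking at an oxetane: a four-membered ring of three carbons and one oxygen, with a hydroxyl group on the ring carbon opposite the oxygen. It is drawn with single bonds throughout, and which of its atoms carry a formal charge? None of them. One molecule goes in and two come out.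

Which bonds change? You can read them off the two sides. C5-H5a breaks and C5-H5b breaks, and H5a-H5b forms as a new bond, so both hydrogens leave the same carbon and depart as dihydrogen, `[H][H]`. What becomes of the ring? It stays closed, with its four members, in `O[C@@H]1[C-:5]=[O+:8]C1`, and the hydroxyl group stays on its carbon. O8-C5 rises to a double bond. C5 now bears no hydrogen and a formal negative charge, and O8 bears a formal positive charge.

And at the saddle point? Three of the four named atoms form a ring there, and a bond that changes lies outside it.

On geometries from B3LYP-D3(BJ)/def2-SVP throughout: electronic energies in the gas phase, with barriers from the minimum at the reactant end of the path. The barrier of this step: 87.1 kcal/mol at B3LYP/def2-SVP; 86.3 kcal/mol at B3LYP-D3(BJ)/def2-SVP; the move, -0.8 kcal/mol. Its class, 75 steps computed alike, has a median of -0.7 kcal/mol for that change, with eight of ten from -0.9 kcal/mol to -0.5 kcal/mol: this step lies inside that span. What to allow for on a next step of this class computed alike: 0.2 kcal/mol around the barrier at B3LYP/def2-SVP with the class's median added, as in eight of ten or more of these steps. For this step too the sum came within the allowance: 86.4 kcal/mol, 0.1 kcal/mol from its barrier at B3LYP-D3(BJ)/def2-SVP; with nothing added the two barriers lie 0.8 kcal/mol apart; this step is one of the 75 steps counted.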